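We start with what sits on the reacting atoms, as drawn: `C[C:6]1=[CH:4]C[CH:3]=[CH:7]1.FC(F)[CH:2]=[O:5]>>C[C:6]1=[CH:7][C@@H:3]2C[C@H:4]1[O:5][C@H:2]2C(F)F`. Two bonds form here, C3-C2 and C4-O5. C2 is the aldehyde carbon and O5 is its oxygen, and C3 and C4 are the two ends of the diene `C[C:6]1=[CH:4]C[CH:3]=[CH:7]1`. A methyl group sits on C6, next to C4, in both reactions. The group we change stands directly on C2, an atom that takes on a new bond: the difluoromethyl group in `O=CC(F)F` and the oxazol-2-yl group in `O=Cc1ncco1`.

What should that change do? The forecaster reasoned that the group on C2 should make the carbonyl more willing to accept electron density from the diene. The forecaster expected the difluoromethyl group to do this strongly through the sigma framework, with no conjugation to give up. The forecaster thought the oxazol-2-yl group would act largely through conjugation. It reasoned that the transition state would lose part of that benefit with C2 pyramidalizing. It judged the oxazole ring to be less strongly withdrawing overall. The forecaster expected the difluoromethyl member to have the lower barrier, and it guessed a size for the gap.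

Unless the sentence names something else, read every energy as electronic energy at ωB97M-V/def2-TZVP on geometries from B3LYP-D3(BJ)/def2-SVP in the gas phase and every barrier as measured from the separated molecules. Each member's transition state is the exo one; the endo paths are not compared here. The blind forecast that the difluoromethyl member would have the lower barrier holds: the barrier in electronic energy above the separated molecules at ωB97M-V/def2-TZVP//B3LYP-D3(BJ)/def2-SVP in the gas phase for the difluoromethyl member, 14.9 kcal/mol, is lower than that for the oxazol-2-yl member, 18.3 kcal/mol. On the margin, the blind forecast of 2.0 kcal/mol for the gap by which the difluoromethyl member would lie below the other, both barriers taken in electronic energy above the separated molecules at ωB97M-V/def2-TZVP//B3LYP-D3(BJ)/def2-SVP in the gas phase, came out 1.4 kcal/mol too small, which counts as a hit. Setting member against member, the barrier in electronic energy above the separated molecules at ωB97M-V/def2-TZVP//B3LYP-D3(BJ)/def2-SVP in the gas phase of the oxazol-2-yl member lies 3.4 kcal/mol above that of the difluoromethyl member.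

Now we turn to each member's transition state. Charges are IAO charges and bond orders are Wiberg bond orders in the IAO basis, at B3LYP-D3(BJ)/def2-SVP. We take C3-C2 and C4-O5 as a pair, and with them the charges on the atoms C3 and C2. The two members are about the same in the mean share of their change in bond order that the two forming bonds have made, the charge on C3 and the charge on C2, all at the transition state. Inside the difluoromethyl member we can tell the two forming bonds apart: C3-C2 is further along than C4-O5 at the transition state of the difluoromethyl member. How evenly do the two bonds change in each member? The synchronicity at the transition state of the oxazol-2-yl member, 0.94, is larger than that at the transition state of the difluoromethyl member, 0.77.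

Next we go to the far end of the ring closure, the atoms of C4-O5. The charge on C4 at the transition state of the difluoromethyl member, -0.01 e, is more negative than that at the transition state of the oxazol-2-yl member, 0.02 e, and the charge on O5 at the transition state of the oxazol-2-yl member, -0.44 e, is more positive than that at the transition state of the difluoromethyl member, -0.48 e. Where on the path do these structures stand? The transition state is central in both members. And where does the step end? The reaction energy in electronic energy between the separate, relaxed molecules of the two sides at ωB97M-V/def2-TZVP//B3LYP-D3(BJ)/def2-SVP in the gas phase for the difluoromethyl member, -19.3 kcal/mol, is lower than that for the oxazol-2-yl member, -13.9 kcal/mol. Last, we set the two barriers side by side again: the barrier in electronic energy above the separated molecules at B3LYP-D3(BJ)/def2-SVP in the gas phase for the difluoromethyl member, 10.5 kcal/mol, is lower than that for the oxazol-2-yl member, 15.0 kcal/mol.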